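One bond has to be made and one broken in `CS[C:4](=[S:8])[O:6][c:2]1ccc(-c2c(F)c(F)c(F)c(F)c2F)cc1>>CS[C:4]([S:8][c:2]1ccc(-c2c(F)c(F)c(F)c(F)c2F)cc1)=[O:6]`: C2-S8 forms and C2-O6 breaks. C2 is a carbon of the fluorine-free benzene ring, which carries a pentafluorophenyl group at the carbon across from C2. On the left, O6 joins C2 to C4, and C4 also bears S8 as a thiocarbonyl sulfur and a methylsulfanyl group. On the right, S8 joins C2 to C4, C4 bears O6 as a carbonyl oxygen, and the methylsulfanyl group stays where it was. The fluorines and the methyl group are bonded alike on both sides. As drawn, O6-C4 rises to a double bond and C4-S8 drops to a single bond. C4 keeps O6 and S8 as neighbours through the step, and the atom that changes partner is C2. S8 starts as a terminal atom on C4 and O6 as a bridge between C4 and C2; on the right the two have traded these roles.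

The step drawn here, read from left to right, is a 1,3 shift of an aryl group from oxygen to sulfur in O-aryl thiono compounds.

Two conventions apply to all that comes next. Energies are given in electronic energy at B3LYP-D3(BJ)/def2-SVP in the gas phase and a barrier is counted from the minimum at the reactant end of the path, unless something else is named. The bond orders are of Wiberg's kind, in the IAO basis.

The atom to watch along the path is C2, with its distances to S8 and O6: the point at 1% of the stretch of the path in which the bonds change has an electronic energy at B3LYP-D3(BJ)/def2-SVP in the gas phase of 15.5 kcal/mol above the minimum at the reactant end of the path, with 2.61 Å for C2-S8 (bond order 0.06), 1.46 Å for C2-O6 (0.90). S8 is the atom that C2 has to reach, and O6 is the atom it has to leave.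

Where on this path does the transition state lie? The transition state lies at 48% of the stretch of the path in which the bonds change. And how high does it stand? The climb comes out as a 39.3 kcal/mol barrier in electronic energy above the minimum at the reactant end of the path at B3LYP-D3(BJ)/def2-SVP in the gas phase, with a 40.7 kcal/mol barrier in electronic energy above the minimum at the reactant end of the path at ωB97M-V/def2-TZVP//B3LYP-D3(BJ)/def2-SVP in the gas phase beside it.

How do the lengths and bond orders of C2-S8 and C2-O6 look at that place on the path? The point at 48% of the stretch of the path in which the bonds change has an electronic energy at B3LYP-D3(BJ)/def2-SVP in the gas phase of 39.3 kcal/mol above the minimum at the reactant end of the path, with 2.29 Å for C2-S8 (bond order 0.54), 1.85 Å for C2-O6 (0.43). How far, then, have the bond changes come there? Judged by how far the bond changes have come at the transition state, 53% on average (under 40% early, over 60% late), the transition state is central; the per cent of the stretch says where it lies on the way, which is another measure. Along the path the bonds change in one stage.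

For C2 once more, the atoms to look at are S8 and O6: the point at 100% of the stretch of the path in which the bonds change has an electronic energy at B3LYP-D3(BJ)/def2-SVP in the gas phase of 10.2 kcal/mol above the minimum at the reactant end of the path, with 1.95 Å for C2-S8 (bond order 0.95), 2.29 Å for C2-O6 (0.03). From the point at 100% of that stretch the energy has 23.6 kcal/mol yet to fall to the minimum at the product end of the path. The calculation gives a reaction energy that comes to -13.4 kcal/mol in electronic energy between the minima at the two ends of the path at B3LYP-D3(BJ)/def2-SVP in the gas phase.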